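Which bonds have to be made and broken in the step `Br[C:5]#[N+:4][O-:1].C/[CH:2]=[N:7]/C>>C[C@@H:2]1[O:1][N:4]=[C:5](Br)[N:7]1C`, and what barrier does that step carry? The step drawn here, read from left to right, is a 1,3-dipolar cycloaddition of a nitrile oxide to an imine.

Two bonds have to be made, C5-N7 and O1-C2, and no bond between the labelled atoms is broken outright as drawn. C5-N4 drops to a double bond, and N7-C2 drops to a single bond. O1-N4 is drawn as a single bond on each side of the arrow.

The nitrile oxide `[O-:1][N+:4]#[C:5]Br` is a chain of four heavy atoms: a bromine on C5, C5 joined to N4 by a triple bond, and N4 joined to O1. The drawn formal charges are plus on N4 and minus on O1. The atoms of this chain that take new partners are C5 and O1. The imine `C/[CH:2]=[N:7]/C` has its double bond between C2 and N7; C2 carries a methyl group and a hydrogen, and N7 carries a methyl group. The new bonds pair the oxygen of the nitrile oxide with the carbon of the imine, and the carbon of the nitrile oxide with the nitrogen of the imine. The nitrile oxide supplies three of the reacting atoms, O1, N4 and C5, and the imine supplies two, C2 and N7. At the saddle point these reacting atoms form a ring of five atoms.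

The product `C[C@@H:2]1[O:1][N:4]=[C:5](Br)[N:7]1C` is a ring of five atoms closed by the two new bonds, and it carries no formal charge. C5 now bears the bromine, N7 and a double bond to N4; C2 bears O1, N7, its methyl group and its hydrogen, and is a stereocentre as drawn; N7 bears C2, C5 and its methyl group.

In this class two molecules meet at the saddle point; level, geometries and harmonic frequencies: B3LYP-D3(BJ)/def2-SVP, gas phase; both barriers count from the separated molecules. The energy that vibrations keep at absolute zero, the zero-point energy, differs between starting point and saddle point: that difference is added. The barrier goes from 4.6 kcal/mol in electronic energy to 5.2 kcal/mol with zero-point energy: by +0.6 kcal/mol. In the 57 reactions counted for this class the median correction is +0.8 kcal/mol, four in five from +0.5 kcal/mol to +1.4 kcal/mol. A margin of 0.6 kcal/mol around the electronic barrier plus 0.8 kcal/mol took in at least four in five of these reactions: keep it for a further reaction. Here: 4.6 kcal/mol plus 0.8 kcal/mol makes 5.4 kcal/mol, against 5.2 kcal/mol computed: 0.2 kcal/mol apart, inside the margin.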